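Which bonds change in the step `C[C:1](=[O:7])[CH2:3][B:6](c1ccoc1)c1ccoc1>>C[C:1]([O:7][B:6](c1ccoc1)c1ccoc1)=[CH2:3]`, and what barrier does the calculation give for it?

B6-O7 has to form and B6-C3 has to break. The step drawn here, read from left to right, is a 1,3-shift of boron from carbon to oxygen in an alpha-boryl ketone.

The reactant is a ketone. C1 is its carbonyl carbon, and it carries a methyl group, a double bond to O7 and a single bond to the methylene carbon C3. C3 carries two hydrogen atoms and stands between C1 and the boron atom B6. B6 has three neighbours, all of them carbon: C3 and one ring carbon from each of two furan rings. Each furan ring has five members, four carbons and one oxygen, and is joined to boron through a ring carbon with no bond to the ring oxygen. O7 has C1 as its one neighbour, and three bonds separate it from B6 along the chain O7, C1, C3, B6. No atom carries a formal charge. One molecule enters the step and one leaves it, with the same atoms. Along the chain, C3-C1 rises to a double bond and C1-O7 drops to a single bond. New in the product are the boron-oxygen link and the carbon-carbon double bond: C3 is now a methylene end, O7 bridges C1 and B6, and B6 has one oxygen and two ring carbons as neighbours. The methyl group and both furan rings stand unchanged.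

Both barriers are electronic energies in the gas phase, counted from the reactant at its lowest located minimum, on geometries from B3LYP-D3(BJ)/def2-SVP. This step's barrier reads 16.4 kcal/mol at B3LYP/def2-SVP and 16.9 kcal/mol at B3LYP-D3(BJ)/def2-SVP, a move by +0.5 kcal/mol. The class's own record, 50 steps computed alike: a median move of +0.7 kcal/mol, eight of ten from 0.0 kcal/mol to +1.4 kcal/mol: this step lies inside that span. In eight of ten or more of these steps the class's median, added to the barrier at B3LYP/def2-SVP, gave the barrier at B3LYP-D3(BJ)/def2-SVP to within 0.7 kcal/mol: on a next step of the class computed alike allow for that much. For this step the sum is 17.1 kcal/mol and the barrier at B3LYP-D3(BJ)/def2-SVP 16.9 kcal/mol: 0.2 kcal/mol apart, within the allowance; taken as it is, the barrier at B3LYP/def2-SVP misses that at B3LYP-D3(BJ)/def2-SVP by 0.5 kcal/mol; this step is itself among the 50 steps counted.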